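`Cl/[CH:9]=[CH:1]\[CH:3]=[CH2:8].C[C:5]1=[CH:2]CCC1=O`

At the saddle point the reacting atoms C8, C3, C1, C9, C5 and C2 form a ring of six, and every bond that changes lies in that ring. The diene `Cl/[CH:9]=[CH:1]\[CH:3]=[CH2:8]` carries a chlorine atom on C9 and ends in a methylene group at C8. Its partner `C[C:5]1=[CH:2]CCC1=O` is a five-membered ring ketone in which C5 bears a methyl group and stands next to the carbonyl carbon, while C2 carries one hydrogen. Two bonds form: C8-C2 is a new bond between the methylene end and the hydrogen-bearing carbon, and C9-C5 is a new bond between the chlorine-bearing carbon and the methyl-bearing carbon. Within the diene, C8-C3 drops to a single bond, C1-C9 drops to a single bond, and C3-C1 rises to a double bond. In the ketone, C2-C5 drops to a single bond. The product `C[C@:5]12C(=O)CC[C@H:2]1[CH2:8][CH:3]=[CH:1][C@H:9]2Cl` therefore holds a new six-membered carbon ring that shares the C2-C5 edge with the five-membered ring. The transition state treated in this text is the exo one.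

The saddle point and the minima on both sides were optimised at B3LYP-D3(BJ)/def2-SVP in the gas phase; every other level enters as a single point on those structures. How high is the barrier of this step, and by how much does the number differ when the energies are evaluated anew at another level? The convention comes before any energy: what follows is electronic energy at B3LYP-D3(BJ)/def2-SVP in the gas phase wherever nothing else is named, with each barrier counted from the separated molecules.

The shifts are taken in turn, beginning with the change of basis set alone. In the calculation, set against B3LYP-D3(BJ)/def2-SVP, B3LYP-D3(BJ)/def2-TZVP//B3LYP-D3(BJ)/def2-SVP raises the barrier, counted from the separated molecules, by 5.2 kcal/mol, both in electronic energy in the gas phase. With the other level on the same structures, set against B3LYP-D3(BJ)/def2-SVP, M06-2X/def2-TZVP//B3LYP-D3(BJ)/def2-SVP raises the barrier, counted from the separated molecules, by 7.3 kcal/mol, both in electronic energy in the gas phase.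

The barriers themselves come next, in the same order of levels. At the geometry's own level the step has a 21.5 kcal/mol barrier in electronic energy above the separated molecules at B3LYP-D3(BJ)/def2-SVP in the gas phase. The single points then yield a 26.7 kcal/mol barrier in electronic energy above the separated molecules at B3LYP-D3(BJ)/def2-TZVP//B3LYP-D3(BJ)/def2-SVP in the gas phase. For the remaining level the computed result is a 28.8 kcal/mol barrier in electronic energy above the separated molecules at M06-2X/def2-TZVP//B3LYP-D3(BJ)/def2-SVP in the gas phase.

The reaction energies are a separate matter: what separates the product from the two reactants? The optimised structures give a reaction energy in electronic energy between the separate, relaxed molecules of the two sides at B3LYP-D3(BJ)/def2-SVP in the gas phase that comes to -37.2 kcal/mol. The next level returns a reaction energy in electronic energy between the separate, relaxed molecules of the two sides at B3LYP-D3(BJ)/def2-TZVP//B3LYP-D3(BJ)/def2-SVP in the gas phase that comes to -28.5 kcal/mol. The remaining single points show a reaction energy in electronic energy between the separate, relaxed molecules of the two sides at M06-2X/def2-TZVP//B3LYP-D3(BJ)/def2-SVP in the gas phase that comes to -35.2 kcal/mol.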